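Bonds to settle in `Clc1ccc[n:4]c1.[CH2:8]1[O:7][O:2]1>>Clc1ccc[n+:4]([O-:7])c1.[CH2:8]=[O:2]`: N4-O7 forms, O7-O2 breaks, and O7-C8 breaks. I read the left side now. `Clc1ccc[n:4]c1` is a six-membered ring with one ring nitrogen, N4, and a chlorine on a ring carbon. `[CH2:8]1[O:7][O:2]1` is a three-membered ring of one carbon and two oxygens. I read the right side next. O7 ends on N4, and O2 stays on C8. O2-C8 rises to a double bond. N4 carries a formal positive charge on that side, and O7 carries a formal negative one.

The step drawn here, read from left to right, is an oxidation of a pyridine at nitrogen to its N-oxide by a dioxirane.

I commit to one set of structures. The saddle point and the minima on both sides were optimised at B3LYP-D3(BJ)/def2-SVP. Every other level here is a single point on those structures. Three questions stay open for me. How high is this saddle point? What does each other level do to that height? What becomes of the reaction energy? I fix my ground for the energies: the setting, unless another is named: electronic energy, B3LYP-D3(BJ)/def2-SVP, the gas phase, with a barrier measured from the separated molecules.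

I take the shifts next, one level at a time, and ωB97M-V/def2-TZVP comes up in my order. With B3LYP-D3(BJ)/def2-SVP as the reference, ωB97M-V/def2-TZVP//B3LYP-D3(BJ)/def2-SVP gives a barrier, counted from the separated molecules, that is 10.4 kcal/mol higher, in electronic energy in the gas phase. That shift is settled. Now I turn to ωB97X-D/6-311+G(d,p), on the same structures. With B3LYP-D3(BJ)/def2-SVP as the reference, ωB97X-D/6-311+G(d,p)//B3LYP-D3(BJ)/def2-SVP gives a barrier, counted from the separated molecules, that is 6.2 kcal/mol higher, in electronic energy in the gas phase.

Now the barriers themselves, in the same order. I start with the level that found the saddle point, which carries a barrier of 12.2 kcal/mol at B3LYP-D3(BJ)/def2-SVP in the gas phase, in electronic energy, above the separated molecules. Next in my order comes a barrier of 22.6 kcal/mol at ωB97M-V/def2-TZVP//B3LYP-D3(BJ)/def2-SVP in the gas phase, in electronic energy, above the separated molecules. Then I write down a barrier of 18.4 kcal/mol at ωB97X-D/6-311+G(d,p)//B3LYP-D3(BJ)/def2-SVP in the gas phase, in electronic energy, above the separated molecules.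

One question remains, and it concerns the two ends of the drawn step. The left side holds `Clc1cccnc1` and `C1OO1`. The right side holds `[O-][n+]1cccc(Cl)c1` and `C=O`. I keep the same order of levels here too. The balance between the two sides opens with a -33.2 kcal/mol reaction energy at B3LYP-D3(BJ)/def2-SVP in the gas phase, in electronic energy, between the separate, relaxed molecules of the two sides. Beside it I place a -26.1 kcal/mol reaction energy at ωB97M-V/def2-TZVP//B3LYP-D3(BJ)/def2-SVP in the gas phase, in electronic energy, between the separate, relaxed molecules of the two sides. My list closes with a -30.7 kcal/mol reaction energy at ωB97X-D/6-311+G(d,p)//B3LYP-D3(BJ)/def2-SVP in the gas phase, in electronic energy, between the separate, relaxed molecules of the two sides.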